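Begin with what the forecaster could see: the reaction as drawn, `C[O:6][C@H:7](C)[C@@H:2](C)[NH:1]O>>C[O:6][C@@H:2](C)[C@H:7](C)[NH:1]O`, the bonds that change, the level of theory and the medium. What it could not see was any number from the calculation. Stand where it stood for a moment.

Read the structures with me. In the reactant, C7 carries O6, the oxygen of a methoxy group, and C2 carries N1, a nitrogen with a hydroxyl group on it. C2 and C7 are bonded to each other, and each bears a methyl group. What must happen? C7-O6 breaks and C2-N1 breaks, while C7-N1 forms and C2-O6 forms. You can see that the two groups swap carbons in the same step.

How would you reason from there? The forecaster reasoned that both groups must pass over the same carbon-carbon bond in one move. It pictured O6 bridging C2 and C7 from one side and N1 bridging them from the other. The forecaster argued that such a double shift would have no leaving group and no solvent to help it. It thought that lone pairs on O6 and N1 could offer some bridging, and that the methyl groups should lower the cost somewhat. The forecaster guessed its barrier on those terms.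

And the shape? The forecaster reasoned that the two ends should be close in energy because reactant and product differed only in which carbon carried which group. It concluded that the transition state should sit midway. It expected C2-O6 and C7-O6 to come out nearly equal, each stretched beyond a normal single bond yet short of a nonbonded contact. It expected C7-O6 to be marginally the shorter, from a small asymmetry on the nitrogen side.

Now turn to the calculation. Unless something else is named, an energy here is an electronic energy at ωB97M-V/def2-TZVP on geometries from B3LYP-D3(BJ)/def2-SVP in the gas phase, and a barrier is counted from the minimum at the reactant end of the path. How high is the climb? The calculation gives a 97.1 kcal/mol barrier in electronic energy above the minimum at the reactant end of the path at ωB97M-V/def2-TZVP//B3LYP-D3(BJ)/def2-SVP in the gas phase. The blind forecast of 58.0 kcal/mol for the barrier in electronic energy above the minimum at the reactant end of the path at ωB97M-V/def2-TZVP//B3LYP-D3(BJ)/def2-SVP in the gas phase lies 39.1 kcal/mol under the calculated value.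

Next, the geometry. At the transition state the reacting atoms form a ring of four atoms: C2, O6, C7 and N1. This saddle point has a single imaginary frequency of 792i cm-1. Where does O6 stand in that ring? Its new bond shows a C2-O6 distance of 1.42 Å at the product end of the path and a C2-O6 distance of 2.01 Å at the transition state. The forecast of 1.99 Å for C2-O6 is 0.02 Å shorter than the calculated value and counts as a hit. Its old bond shows a C7-O6 distance of 1.42 Å at the reactant end of the path and a C7-O6 distance of 2.09 Å at the transition state. The forecast of 1.97 Å for C7-O6 is 0.12 Å shorter than the calculated value and counts as a hit. But the guess that C7-O6 would be marginally the shorter does not hold: at the transition state it is longer than C2-O6.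

And the nitrogen? The optimised path has a C2-N1 distance of 1.47 Å at the reactant end of the path and a C2-N1 distance of 2.06 Å at the transition state. On its new carbon, N1 shows a C7-N1 distance of 1.47 Å at the product end of the path and a C7-N1 distance of 2.19 Å at the transition state.

Which motions make up the imaginary mode? C2-O6 makes up 31% of the stretching of the four forming and breaking bonds in the imaginary mode, and C2-N1 makes up 27% of the stretching of the four forming and breaking bonds in the imaginary mode. C7-N1 makes up 24% of the stretching of the four forming and breaking bonds in the imaginary mode, and C7-O6 makes up 18% of the stretching of the four forming and breaking bonds in the imaginary mode.

How far has each bond come? By bond order is meant the Wiberg bond order in the IAO basis, by charge the IAO charge, at B3LYP-D3(BJ)/def2-SVP. The pair that forms stands at C7-N1 with a bond order of 0.36 at the transition state and C2-O6 with a bond order of 0.32. The pair that breaks stands at C7-O6 with a bond order of 0.26 and C2-N1 with a bond order of 0.33. For the oxygen, the path shows a charge of -0.39 e on O6 at the reactant end of the path and a charge of -0.56 e on O6 at the transition state. For the nitrogen, it shows a charge of -0.24 e on N1 at the reactant end of the path and a charge of -0.36 e on N1 at the transition state.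

Put those bond orders on a scale from reactant to product. C7-O6 has covered 75% of the way to its product bond order, and C2-N1 has covered 68% of the way to its product bond order. C7-N1 has covered 35% of the way to its product bond order, and C2-O6 has covered 31% of the way to its product bond order. Along the path the bonds change in one stage. On average the four forming and breaking bonds stand at 52% of their change in bond order at the transition state. The blind forecast that the transition state would be central holds: this is a central transition state.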